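`COC(=O)[CH:2]1[CH:9]=[CH:3][CH:7]=[CH:6]1>>COC(=O)[C:2]1=[CH:9][CH:3]=[CH:7][CH2:6]1`

`CC[CH:2]1[CH:9]=[CH:3][CH:7]=[CH:6]1>>CC[C:2]1=[CH:9][CH:3]=[CH:7][CH2:6]1`

The two reactions shown share their class: either one, taken from left to right as drawn, is a [1,5]-sigmatropic hydrogen shift.

The single change between the two structures is the group on C2: a methoxycarbonyl group in the methoxycarbonyl member, an ethyl group in the ethyl member. Each left-hand side is a five-membered carbon ring with two double bonds and one saturated ring atom, and each right-hand side is an isomer of it with the same ring size. On the left-hand side, C2 is the saturated atom and bears H2 as well as the group. On the right-hand side, C6 is the saturated atom and bears the former H2. In both reactions, H2-C6 forms and H2-C2 breaks. C2-C9 rises to a double bond, as does C3-C7, while C9-C3 drops to a single bond, as does C7-C6. On each side, the changed group stands directly on C2, an atom whose bonds change, and C2 is bonded to C6 in the ring.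

At neither level is a structure relaxed again: reactants and products stand as optimised at B3LYP-D3(BJ)/def2-SVP; which member has the lower, that is the more negative, reaction energy is said only for differences above 1.0 kcal/mol; only the level changes; the reaction energies stay electronic and in the gas phase; right-hand side less left-hand side, taken between the reactant and the product, each at its lowest located minimum: that is either member's reaction energy.

The methoxycarbonyl member has a reaction energy of -8.3 kcal/mol at B3LYP-D3(BJ)/def2-SVP, the ethyl member one of -3.4 kcal/mol; the two differ by 4.9 kcal/mol, with the methoxycarbonyl member the lower.

At ωB97M-V/def2-TZVP, -6.4 kcal/mol is computed as the reaction energy of the methoxycarbonyl member, -3.0 kcal/mol as that of the ethyl member; the methoxycarbonyl member's reaction energy is the lower of the two, by 3.4 kcal/mol.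

Subtracting the methoxycarbonyl member's reaction energy from the ethyl member's gives the energy of a formal exchange: the ethyl member's reaction forwards, the methoxycarbonyl member's backwards.

Putting ωB97M-V/def2-TZVP in place of B3LYP-D3(BJ)/def2-SVP shifts the methoxycarbonyl member's reaction energy by +1.9 kcal/mol and the ethyl member's by +0.4 kcal/mol; the difference reads +4.9 kcal/mol at B3LYP-D3(BJ)/def2-SVP and +3.4 kcal/mol at ωB97M-V/def2-TZVP and so changes by 1.5 kcal/mol.

From 105 reactions of this class 146 pairs were formed and counted: this change of level shifts a reaction energy by 1.9 kcal/mol and the difference within a pair by 0.7 kcal/mol, median sizes; in eight pairs out of ten the difference changes by at most 1.6 kcal/mol; a lower member is named at B3LYP-D3(BJ)/def2-SVP in 81 pairs; at ωB97M-V/def2-TZVP that member stays lower in 57, gives way in none, and the call is too close in 24; this pair is part of that count.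

If a further pair from the class is to be judged, the difference at ωB97M-V/def2-TZVP can be put equal to the one at B3LYP-D3(BJ)/def2-SVP, a rule that is off by 1.6 kcal/mol or less eight times out of ten; in 57 of the 81 ranked pairs the lower member stays the same; one reaction energy alone shifts by 1.9 kcal/mol in the median, at least double the 0.7 kcal/mol of a difference; the accuracy of either level is not what these counts test.

The rule, applied to this pair, misses by 1.5 kcal/mol, within the 1.6 kcal/mol allowed; and the methoxycarbonyl member keeps the lower reaction energy from B3LYP-D3(BJ)/def2-SVP to ωB97M-V/def2-TZVP.

How often such an estimate holds was counted on some computed cases of the class; for further cases it may hold less often.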